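Start with the ring of six atoms in `N#Cc1ccc([C@@H:9]2[CH:4]=[CH:1][CH2:6][O:3][S@@:2]2=O)cc1`, class: go round it from C9 to C4, C1, C6, O3, S2 and back to C9. C9 carries a hydrogen and the benzene ring with its cyano group in the para position. C4 and C1 share the one carbon-carbon double bond of the ring, C6 is a methylene group, and O3 links that methylene group to S2, which holds a second oxygen outside the ring. Now put the whole step in front of you: `N#Cc1ccc([C@@H:9]2[CH:4]=[CH:1][CH2:6][O:3][S@@:2]2=O)cc1>>N#Cc1ccc(/[CH:9]=[CH:4]/[CH:1]=[CH2:6])cc1.O=[S:2]=[O:3]`. The step drawn here, read from left to right, is a retro-hetero-Diels-Alder loss of sulfur dioxide from a sultine to a diene.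

Read the two sides against each other, and you can name the changes in the ring. C9-S2 breaks and C6-O3 breaks, and those are the two bonds that go. On the carbon side, C9-C4 rises to a double bond, C1-C6 rises to a double bond, and C4-C1 drops to a single bond. On the sulfur side, O3-S2 rises to a double bond. The benzene ring and the cyano group stand on both sides of the arrow, now attached to the diene `C=C/C=C/c1ccc(C#N)cc1`, with `O=S=O` as the second product. In the calculation the six reacting atoms form a ring at the transition state, and its shape is endo.

To follow the path you need two conventions. Unless something else is named, an energy here is an electronic energy at B3LYP-D3(BJ)/def2-SVP in the gas phase, and a barrier is counted from the minimum at the reactant end of the path. Also, the bond orders are of Wiberg's kind, in the IAO basis and the charges are IAO charges.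

Look at C9-S2 and C6-O3 on the path: at 50% of the stretch of the path in which the bonds change the electronic energy at B3LYP-D3(BJ)/def2-SVP in the gas phase is 17.5 kcal/mol above the minimum at the reactant end of the path, with C9-S2 at 2.35 Å (bond order 0.39), C6-O3 at 1.80 Å (0.57). Where does the transition state lie? The transition state comes at 54% of the stretch of the path in which the bonds change. Judged by how far the bond changes have come at the transition state, 56% on average (under 40% early, over 60% late), the transition state is central; the per cent of the stretch says where it lies on the way, which is another measure. How high is the climb? The calculation gives a barrier of 18.1 kcal/mol in electronic energy above the minimum at the reactant end of the path at B3LYP-D3(BJ)/def2-SVP in the gas phase. Right beside it stands a barrier of 24.0 kcal/mol in electronic energy above the minimum at the reactant end of the path at ωB97M-V/def2-TZVP//B3LYP-D3(BJ)/def2-SVP in the gas phase. The path runs in one stage.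

Turn again to C9-S2 and C6-O3: at 98% of the stretch of the path in which the bonds change the electronic energy at B3LYP-D3(BJ)/def2-SVP in the gas phase is 8.5 kcal/mol above the minimum at the reactant end of the path, with C9-S2 at 2.71 Å (bond order 0.08), C6-O3 at 2.60 Å (0.05). The point at 98% of that stretch is not the path's end: its energy stands 2.5 kcal/mol above the minimum at the product end of the path. The step has a 6.0 kcal/mol reaction energy in electronic energy between the minima at the two ends of the path at B3LYP-D3(BJ)/def2-SVP in the gas phase.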